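Which bonds have to change in `C[Si:3](C)(C)[C@H:6]1[CH:5]=[CH:1][C:7](c2ccco2)=[CH:2]1>>C[Si:3](C)(C)[C@@H:5]1[CH:6]=[CH:2][C:7](c2ccco2)=[CH:1]1`, and how high is the barrier of that step?

Let us take the bonds one at a time. One bond has to be made, Si3-C5, and one has to be broken, Si3-C6.

The step drawn here, read from left to right, is a [1,5]-sigmatropic shift of a silyl group around a cyclopentadiene ring.

Now look closely at the reactant. It has a ring of five carbon atoms, with two double bonds and one saturated carbon. That saturated carbon is C6: it bears one hydrogen and the trimethylsilyl group, and its ring neighbours are C5 and C2. The ring's double bonds are C5-C1 and C7-C2, and the single bond C1-C7 links them. C1, C2 and C5 each bear one hydrogen. C7 bears a furan ring, joined through the furan carbon next to the oxygen. Si3 carries its three methyl groups on both sides of the reaction, and C5 and C6 stay joined by a single bond.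

As the silyl group passes from C6 to its neighbour C5, four ring bonds change their order. C6-C2 rises to a double bond and C1-C7 rises to a double bond, while C5-C1 drops to a single bond and C7-C2 drops to a single bond.

In the product, C5 is the saturated carbon, bearing the trimethylsilyl group and its hydrogen, and the new double bonds are C6-C2 and C1-C7. With the labels taken away, the two drawn structures are mirror images.

Gas phase, electronic energies, barriers from the reactant at its lowest located minimum; the geometries come from B3LYP-D3(BJ)/def2-SVP. From B3LYP-D3(BJ)/def2-SVP to B3LYP-D3(BJ)/def2-TZVP this step's barrier goes from 15.4 kcal/mol to 15.8 kcal/mol: by +0.4 kcal/mol. That move has a median of -0.1 kcal/mol in its class (212 steps computed alike) and runs from -0.5 kcal/mol to +0.3 kcal/mol in eight of ten: this step lies over the upper end of that span. A small median move, -0.1 kcal/mol: on a next step of this class computed alike allow for 0.4 kcal/mol around the barrier at B3LYP-D3(BJ)/def2-SVP with the median added: so near the sum came to the barrier at B3LYP-D3(BJ)/def2-TZVP in eight of ten or more of these steps. On this step itself 15.4 kcal/mol with the median added gives 15.3 kcal/mol, 0.5 kcal/mol from the 15.8 kcal/mol at B3LYP-D3(BJ)/def2-TZVP: outside that allowance.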